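Which bonds change in `O(c1c(N(C[CH:1]=[CH2:7])C(c2occc2C)=O)[c:9]cc(c1)N1C(=O)c2ccccc2C1=O)C>>c12N(C(=O)c3occc3C)C[CH:1][CH2:7][c:9]1cc(N1C(c3c(cccc3)C1=O)=O)cc2OC`? C7-C9 forms. C7-C1 turns into a single bond. In the drawing, no atom loses a neighbour.

The drawing shows a six-membered ring closure by an aryl radical on an allyl group.

Now I read the surroundings. C9 is the ring carbon with the open valence, and it bears no hydrogen. The ring carbon next to C9 carries the nitrogen. That nitrogen holds the allyl chain and the acyl group of the methylfuran. A methoxy group sits on the next ring carbon beyond it, and an imide group sits two ring atoms from C9 on the other side. C7 is the terminal alkene carbon. C1 is the inner one, joined to the methylene on nitrogen. In the product, C1 carries the open valence.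

I have two questions about the transition state. How far apart are C7 and C9 there? And what does C7-C1 look like? The computed saddle point shows C7-C9 measuring 2.34 Å at the saddle, with C7-C1 measuring 1.34 Å in the transition state. Beside that I set C7-C1 measuring 1.32 Å at the start of the path and C7-C1 measuring 1.49 Å in the path's last minimum. For the new bond I note C7-C9 of length 1.51 Å at the path's product end.

Now the energies. Here, counting starts at the minimum on the reactant side, in gas-phase free energy (298 K and 1 atm, low modes treated after Grimme). Both geometries and energies were computed with OrbMol v2, a neural network potential.

How high is the climb? The calculation shows a barrier of 5.4 kcal/mol. The path was followed from a single initial conformer.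

Where does the step finish? I write down a -37.8 kcal/mol reaction energy, between the minima at either end. The potential was built to copy ωB97M-V/def2-TZVPD.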